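`O=[C:3]=[C:9](Cl)Cl.CC(C)(C(F)(F)F)[C:7]#[CH:1]`

Start with what the two partners carry as drawn. On the ketene, C3 holds the oxygen and C9 holds two chlorines. On the alkyne, C1 is the open end and bears a hydrogen, while C7 is joined to a carbon with two methyl groups and a trifluoromethyl group on it. Drawn out, the reaction is `O=[C:3]=[C:9](Cl)Cl.CC(C)(C(F)(F)F)[C:7]#[CH:1]>>CC(C)(C(F)(F)F)[C:7]1=[CH:1][C:9](Cl)(Cl)[C:3]1=O`.

The step drawn here, read from left to right, is a [2+2] cycloaddition of a ketene with an alkyne to a cyclobutenone.

C9-C1 forms and C3-C7 forms. C9-C3 drops to a single bond, and C1-C7 drops from a triple to a double bond. The product is a four-membered ring with a ketone, two chlorines on one ring carbon and one ring double bond.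

How high is the pass between the starting molecules and this ring? And once there is a figure, what happens to it when the kind of energy, the level of theory or the surrounding medium is changed?

Here the level is ωB97M-V/def2-TZVP//B3LYP-D3(BJ)/def2-SVP in the gas phase, energies are told in electronic energy and a barrier is measured from the separated molecules, save where something else is named. In the calculation, the climb comes to a barrier of 17.6 kcal/mol in electronic energy above the separated molecules at ωB97M-V/def2-TZVP//B3LYP-D3(BJ)/def2-SVP in the gas phase.

Now work through the kinds of energy. Taking zero-point energy along, the step stands at a barrier of 17.8 kcal/mol in electronic energy with zero-point energy above the separated molecules at ωB97M-V/def2-TZVP//B3LYP-D3(BJ)/def2-SVP in the gas phase. Next comes a barrier of 17.5 kcal/mol in enthalpy above the separated molecules at ωB97M-V/def2-TZVP//B3LYP-D3(BJ)/def2-SVP in the gas phase. Free energy follows, with a barrier of 30.5 kcal/mol in free energy (harmonic, 1 atm) above the separated molecules at ωB97M-V/def2-TZVP//B3LYP-D3(BJ)/def2-SVP in the gas phase.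

The treatment of low modes after Grimme places each vibration's entropy between that of a harmonic oscillator and that of a free rotor, the softer the vibration the closer to the rotor, while zero-point energy and enthalpy stay harmonic. With that treatment the calculation arrives at a barrier of 31.6 kcal/mol in free energy (low modes after Grimme, 1 atm) above the separated molecules at ωB97M-V/def2-TZVP//B3LYP-D3(BJ)/def2-SVP in the gas phase.

Changing the standard state gives two more figures, one for each treatment of the vibrations. The harmonic one is a barrier of 28.6 kcal/mol in free energy (harmonic, 1 M) above the separated molecules at ωB97M-V/def2-TZVP//B3LYP-D3(BJ)/def2-SVP in the gas phase. The other is a barrier of 29.7 kcal/mol in free energy (low modes after Grimme, 1 M) above the separated molecules at ωB97M-V/def2-TZVP//B3LYP-D3(BJ)/def2-SVP in the gas phase.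

Now leave the geometries alone and change only the method used for the energy. Keeping the structures of the saddle point and of the minima on both sides as B3LYP-D3(BJ)/def2-SVP gave them, the barrier in electronic energy above the separated molecules in the gas phase is 10.7 kcal/mol at B3LYP-D3(BJ)/def2-SVP, 17.9 kcal/mol at M06-2X/def2-TZVP, 16.4 kcal/mol at ωB97X-D/6-311+G(d,p), 18.5 kcal/mol at ωB97X-D/def2-TZVP and 17.6 kcal/mol at ωB97M-V/def2-TZVP.

Each of these can be set beside the level that made the geometries. For the first of the three pairs, in electronic energy in the gas phase, the change from B3LYP-D3(BJ)/def2-SVP to M06-2X/def2-TZVP//B3LYP-D3(BJ)/def2-SVP raises the barrier, counted from the separated molecules, by 7.2 kcal/mol. Next, in electronic energy in the gas phase, the change from B3LYP-D3(BJ)/def2-SVP to ωB97X-D/6-311+G(d,p)//B3LYP-D3(BJ)/def2-SVP raises the barrier, counted from the separated molecules, by 5.7 kcal/mol. And for the third, in electronic energy in the gas phase, the change from B3LYP-D3(BJ)/def2-SVP to ωB97X-D/def2-TZVP//B3LYP-D3(BJ)/def2-SVP raises the barrier, counted from the separated molecules, by 7.8 kcal/mol.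

Last comes the surrounding medium, with two solvents on offer and two continuum models for each. For the polar nitrile solvent, at B3LYP-D3(BJ)/def2-SVP, in electronic energy, a conductor-like polarizable continuum model of acetonitrile in place of the gas phase lowers the barrier, counted from the separated molecules, by 1.9 kcal/mol. The second model gives this: at B3LYP-D3(BJ)/def2-SVP, in electronic energy, the SMD (solvation model based on density) continuum model of acetonitrile in place of the gas phase lowers the barrier, counted from the separated molecules, by 2.6 kcal/mol. Turning to the aromatic solvent, at B3LYP-D3(BJ)/def2-SVP, in electronic energy, a conductor-like polarizable continuum model of toluene in place of the gas phase moves the barrier, counted from the separated molecules, by 1.0 kcal/mol: the two values count as about the same. The second model there adds this: at B3LYP-D3(BJ)/def2-SVP, in electronic energy, the SMD (solvation model based on density) continuum model of toluene in place of the gas phase lowers the barrier, counted from the separated molecules, by 1.1 kcal/mol.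

The path ends with a reaction energy that comes to -52.7 kcal/mol in electronic energy between the minima at the two ends of the path at B3LYP-D3(BJ)/def2-SVP in the gas phase. The step shows a reaction energy that comes to -53.0 kcal/mol in electronic energy between the minima at the two ends of the path at ωB97M-V/def2-TZVP//B3LYP-D3(BJ)/def2-SVP in the gas phase.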